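The ring of atoms in which the bonds change can be read from the step `C[C:1](=[CH2:7])[C:8](F)=[CH2:9].CCC[CH:2]=[O:4]>>CCC[C@@H:2]1[CH2:9][C:8](F)=[C:1](C)[CH2:7][O:4]1`: at the saddle point it holds six atoms, C1, C8, C9, C2, O4 and C7. The step drawn here, read from left to right, is a hetero-Diels-Alder reaction of a diene with a heterodienophile. In `[CH2:7]=[C:1](C)[C:8](=[CH2:9])F` the methyl group stands on C1 and the fluorine on C8, and C7 and C9 are the two methylene ends. In `CCC[CH:2]=[O:4]` the carbonyl carbon C2 carries the propyl group. Two new links close the ring: C9-C2 joins the carbonyl carbon to one methylene end, and C7-O4 joins the carbonyl oxygen to the other. C2-O4 drops to a single bond. C9-C8 drops to a single bond, C1-C7 drops to a single bond, and C8-C1 rises to a double bond. The product `CCC[C@@H:2]1[CH2:9][C:8](F)=[C:1](C)[CH2:7][O:4]1` is a six-membered ring with O4 as its one oxygen atom. The saddle point has the exo shape, with propyl as the reference group.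

The saddle point and the minima on both sides were optimised at B3LYP-D3(BJ)/def2-SVP, and every other level named below is a single point on those structures. How high does the saddle point stand, and how much energy separates the two sides of the step? How far do these numbers differ from level to level?

What follows is electronic energy at B3LYP-D3(BJ)/def2-SVP in the gas phase, with each barrier counted from the separated molecules, wherever nothing else is named. The calculation gives a barrier of 22.2 kcal/mol above the separated molecules, in electronic energy at B3LYP-D3(BJ)/def2-SVP in the gas phase. Beside it stands a -27.4 kcal/mol reaction energy between the separate, relaxed molecules of the two sides, in electronic energy at B3LYP-D3(BJ)/def2-SVP in the gas phase.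

Two of the other levels share one functional and differ in basis set. The pair opens with M06-2X/6-31G(d). Its single points yield a barrier of 24.6 kcal/mol above the separated molecules, in electronic energy at M06-2X/6-31G(d)//B3LYP-D3(BJ)/def2-SVP in the gas phase. The two sides of the step are separated there by a -33.1 kcal/mol reaction energy between the separate, relaxed molecules of the two sides, in electronic energy at M06-2X/6-31G(d)//B3LYP-D3(BJ)/def2-SVP in the gas phase. Set against B3LYP-D3(BJ)/def2-SVP, M06-2X/6-31G(d)//B3LYP-D3(BJ)/def2-SVP raises the barrier, counted from the separated molecules, by 2.4 kcal/mol; both barriers are in electronic energy in the gas phase.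

What does the second basis set give for the same structures? The answer is a barrier of 26.9 kcal/mol above the separated molecules, in electronic energy at M06-2X/6-311+G(d,p)//B3LYP-D3(BJ)/def2-SVP in the gas phase. With it comes a -28.5 kcal/mol reaction energy between the separate, relaxed molecules of the two sides, in electronic energy at M06-2X/6-311+G(d,p)//B3LYP-D3(BJ)/def2-SVP in the gas phase. Set against B3LYP-D3(BJ)/def2-SVP, M06-2X/6-311+G(d,p)//B3LYP-D3(BJ)/def2-SVP raises the barrier, counted from the separated molecules, by 4.7 kcal/mol; both barriers are in electronic energy in the gas phase.

Another functional enters with PBE0-D3(BJ)/def2-TZVP. Here the single points yield a barrier of 22.3 kcal/mol above the separated molecules, in electronic energy at PBE0-D3(BJ)/def2-TZVP//B3LYP-D3(BJ)/def2-SVP in the gas phase. The two sides are separated by a -31.0 kcal/mol reaction energy between the separate, relaxed molecules of the two sides, in electronic energy at PBE0-D3(BJ)/def2-TZVP//B3LYP-D3(BJ)/def2-SVP in the gas phase. Set against B3LYP-D3(BJ)/def2-SVP, PBE0-D3(BJ)/def2-TZVP//B3LYP-D3(BJ)/def2-SVP moves the barrier, counted from the separated molecules, by 0.1 kcal/mol: the two values count as about the same; both barriers are in electronic energy in the gas phase.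

One level remains, ωB97M-V/def2-TZVP. Its single points yield a barrier of 27.3 kcal/mol above the separated molecules, in electronic energy at ωB97M-V/def2-TZVP//B3LYP-D3(BJ)/def2-SVP in the gas phase. Beside that stands a -27.7 kcal/mol reaction energy between the separate, relaxed molecules of the two sides, in electronic energy at ωB97M-V/def2-TZVP//B3LYP-D3(BJ)/def2-SVP in the gas phase. Set against B3LYP-D3(BJ)/def2-SVP, ωB97M-V/def2-TZVP//B3LYP-D3(BJ)/def2-SVP raises the barrier, counted from the separated molecules, by 5.1 kcal/mol; both barriers are in electronic energy in the gas phase.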